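`O(C)c1[c:1]([n:4]n(-c2ccccc2)c1)[C:2](=[O:7])[NH:5][c:3]1ncc(cc1)C`

Both sides of this step hold the same bonds: a pyrazole ring bearing a methoxy group and a phenyl group, and an amide at C1 that joins it through C2 and N5 to a methylpyridine ring. You asked what it costs to turn that amide over, and the drawing is where to start.

`O(C)c1[c:1]([n:4]n(-c2ccccc2)c1)[C:2](=[O:7])[NH:5][c:3]1ncc(cc1)C`

The motion is a turn about the bond from carbon to nitrogen in an N-aryl amide. The axis is C2-N5, with O7 on C2 and with H5 and C3 on N5. C3 and H5 trade places: C3 is on the side of O7 in the starting form, H5 in the final form. Both energies and geometries were computed with a neural network potential named OrbMol v2.

The forecaster read the start as the usual amide arrangement, with C3 beside O7 and H5 aimed at the pyrazole edge, where it could reach the lone pair of N4. A flat pyridine ring, its ring nitrogen turned away from O7, seemed to give this form full conjugation and a weak internal hydrogen bond. Turning the axis, the forecaster reasoned, pulled the lone pair of N5 out of conjugation with the carbonyl and broke the contact between H5 and N4. The electron-poor pyridine competed for that lone pair and weakened the amide resonance, which lowered the barrier, while the lost hydrogen bond raised it again. At the saddle point, N5 was pictured as slightly pyramidal, with the axis stretched toward a plain bond to a nitrogen carrying an aryl group. In the final form, H5 faced O7 and the pyridine ring was pushed against the pyrazole, so it had to twist, and that lost conjugation, added to the lost hydrogen bond, put the end well above the start.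

Now the calculation. The potential aims to copy ωB97M-V in def2-TZVPD. The story runs through the starting form, the top of the barrier and the final form. Energies are gas-phase electronic energy, counted from the first minimum. The path crosses a saddle point 17.9 kcal/mol above the start. A single initial conformer stands behind the barrier. On the barrier the forecaster said 18.0 kcal/mol, which is 0.1 kcal/mol too high. The step ends 6.8 kcal/mol above its start. That leaves a return barrier of 11.1 kcal/mol. On the end minus the start the forecaster offered 8.0 kcal/mol, which is 1.2 kcal/mol too high.

Turn now to the axis itself. C2-N5 passes from 1.37 Å in the starting form to 1.44 Å at the top of the barrier and to 1.37 Å in the final form. For the axis at the saddle point the guess came to 1.43 Å, 0.01 Å too short. The angle sum at N5 is 360° in the starting form, about 345° at the top of the barrier and 360° in the final form. Just one of the two paths over the top was calculated. Follow the groups on N5 through the turn. The dihedral angle O7-C2-N5-H5 reads 71° at the top of the barrier, against about 180° in the starting form and about 15° in the final form. The dihedral angle O7-C2-N5-C3 passes from about 0° through -66° at the top of the barrier to about -170°. At the top of the barrier both groups on N5 lean toward O7, one on each face of the carbonyl plane. One contact remains to follow. H5···N4 runs from 2.2 Å in the starting form to 3.4 Å at the top of the barrier and to 3.8 Å in the final form. The neighbouring bonds answer the turn as well. C2-O7 runs from 1.21 Å through 1.20 Å at the top of the barrier to 1.21 Å. C2-C1 is 1.49 Å in the starting form, 1.47 Å at the top of the barrier and 1.49 Å in the final form. C1-C2 turns as well on the way.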